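`C[C:2](C)=[N:7][CH2:3]N`

The bonds change inside a ring of three atoms at the saddle point: C3, N7 and the hydrogen H3 that passes between them. The starting molecule is `C[C:2](C)=[N:7][CH2:3]N`. C3 is a methylene carbon that carries an amino group and is joined to the imine nitrogen N7. N7 in turn is doubly bonded to C2, which bears two methyl groups.

What has to happen to reach `C[C-:2](C)[NH:7][CH:3]=[NH2+]`? H3 leaves C3 and settles on the neighbouring N7. In labels, C3-H3 breaks and N7-H3 forms. As drawn, C2-N7 drops to a single bond, C2 ends with a formal negative charge, and the carbon-nitrogen bond from C3 to the former amino group is drawn double, with a formal positive charge on that nitrogen. The whole step is `C[C:2](C)=[N:7][CH2:3]N>>C[C-:2](C)[NH:7][CH:3]=[NH2+]`.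

At which level were the geometries found? The saddle point and the minima on both sides of it were optimised at B3LYP-D3(BJ)/def2-SVP in the gas phase. Every other level named below is a single point on those structures.

Before any energy enters, the convention needs stating: unless something else is named, an energy here is an electronic energy at B3LYP-D3(BJ)/def2-SVP in the gas phase, and a barrier is counted from the minimum at the reactant end of the path.

How high is the climb at the geometry's own level? The calculation gives a barrier of 63.5 kcal/mol in electronic energy above the minimum at the reactant end of the path at B3LYP-D3(BJ)/def2-SVP in the gas phase.

What remains when the dispersion term is taken out of the same functional and basis set? The calculation then gives a barrier of 63.5 kcal/mol in electronic energy above the minimum at the reactant end of the path at B3LYP/def2-SVP//B3LYP-D3(BJ)/def2-SVP in the gas phase. On the term itself, at B3LYP-D3(BJ)/def2-SVP, in electronic energy, the D3(BJ) dispersion term moves the barrier, counted from the minimum at the reactant end of the path, by 0.0 kcal/mol, which counts as about the same.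

What do the two other functionals give for the same hydrogen shift from C3 to N7? For one of them the calculation gives a barrier of 67.8 kcal/mol in electronic energy above the minimum at the reactant end of the path at M06-2X/def2-TZVP//B3LYP-D3(BJ)/def2-SVP in the gas phase. For the other it gives a barrier of 69.7 kcal/mol in electronic energy above the minimum at the reactant end of the path at ωB97M-V/def2-TZVP//B3LYP-D3(BJ)/def2-SVP in the gas phase.

Where does the product minimum lie against the reactant minimum? The geometry's own level gives a reaction energy of 28.2 kcal/mol in electronic energy between the minima at the two ends of the path at B3LYP-D3(BJ)/def2-SVP in the gas phase. With the dispersion term left out, the calculation gives a reaction energy of 28.2 kcal/mol in electronic energy between the minima at the two ends of the path at B3LYP/def2-SVP//B3LYP-D3(BJ)/def2-SVP in the gas phase. The two single-point functionals come next, in the same order as for the barriers. One yields a reaction energy of 34.0 kcal/mol in electronic energy between the minima at the two ends of the path at M06-2X/def2-TZVP//B3LYP-D3(BJ)/def2-SVP in the gas phase. The other yields a reaction energy of 36.2 kcal/mol in electronic energy between the minima at the two ends of the path at ωB97M-V/def2-TZVP//B3LYP-D3(BJ)/def2-SVP in the gas phase.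

How much does the barrier move against the geometry's own level? By the calculation, going from B3LYP-D3(BJ)/def2-SVP to M06-2X/def2-TZVP//B3LYP-D3(BJ)/def2-SVP, in electronic energy in the gas phase, raises the barrier, counted from the minimum at the reactant end of the path, by 4.3 kcal/mol. For the remaining functional, going from B3LYP-D3(BJ)/def2-SVP to ωB97M-V/def2-TZVP//B3LYP-D3(BJ)/def2-SVP, in electronic energy in the gas phase, raises the barrier, counted from the minimum at the reactant end of the path, by 6.1 kcal/mol.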